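Two cyano groups and a phenyl group stand nearest the reacting atoms in the drawing of this step: `N#C[C:4]1=[C:8](C#N)[C@H:9]2[CH2:1][CH2:2][C@@H:6]1[CH:7]=[C:3]2c1ccccc1>>N#C[c:4]1[c:8](C#N)[cH:9][c:3](-c2ccccc2)[cH:7][cH:6]1.[CH2:1]=[CH2:2]`.

The step drawn here, read from left to right, is a retro-Diels-Alder loss of an alkene from a bicyclooctadiene to an arene.

What is the molecule on the left? It is a bicyclic carbon skeleton with two bridgehead carbons, C9 and C6, each carrying one hydrogen. Three two-carbon bridges join them: C1-C2, drawn single, with two methylene ends; C8-C4, drawn double; and C7-C3, drawn double.

Which groups stand at the reacting atoms? A cyano group sits on C8 and another on C4. The phenyl group sits on C3, and C7 bears a hydrogen. C9 has a cyano-bearing carbon and the phenyl-bearing carbon beside it, while C6 has a cyano-bearing carbon and C7 beside it.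

What stands on the right? There are two separate molecules: ethene, made of C1 and C2, and a biphenyl with two cyano groups on neighbouring carbons of one ring.

Which bonds are gone, and which are new? C9-C1 breaks and C6-C2 breaks, and these are the two bonds lost. No pair of atoms apart on the left is bonded on the right. C1-C2 rises to a double bond. C8-C4 and C7-C3, drawn double on the left, and C9-C8, C9-C3, C4-C6 and C6-C7, drawn single there, are the bonds of one benzene ring on the right.

A reaction energy here is the product side's energy less the reactant side's, taken between the separate, relaxed molecules of the two sides; geometries, harmonic frequencies and energies are all computed at B3LYP-D3(BJ)/def2-SVP in the gas phase; throughout this class one molecule becomes two. In electronic energy the reaction energy is 4.3 kcal/mol, with zero-point energy -0.6 kcal/mol: this step's correction comes to -4.9 kcal/mol. Splitting one molecule into two turns some vibrations into free motion; each vibration holds zero-point energy even at absolute zero, and the product side carries less of that energy. Over all 8,144 computed steps in which one molecule becomes two, whatever their class, none larger than 24 non-hydrogen atoms, the correction has a median of -3.8 kcal/mol, and four in five lie between -5.0 kcal/mol and -2.4 kcal/mol; a step of an unknown class can go by this: take 3.8 kcal/mol off its electronic reaction energy, give or take 1.4 kcal/mol. Set apart as this class, 149 counted steps show a median correction of -4.4 kcal/mol, with -4.9 kcal/mol to -3.6 kcal/mol for four in five; this step's own correction lies at the lower end of that range. On a further step of the class the estimate of the reaction energy with zero-point energy is its electronic reaction energy less 4.4 kcal/mol, give or take 0.8 kcal/mol, that range's farthest reach from its median; both margins are on the correction between the two kinds of energy, neither on the level's own error. For this step the coarser estimate is 0.5 kcal/mol, the computed value -0.6 kcal/mol: 1.1 kcal/mol away, inside the coarser rule's margin of 1.4 kcal/mol. With the class known, 4.3 kcal/mol less 4.4 kcal/mol comes to -0.1 kcal/mol, which leaves 0.5 kcal/mol to the computed -0.6 kcal/mol, inside the class's margin of 0.8 kcal/mol; the nearer estimate is the class's.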